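Looking at the two drawings, the forecaster thought at once of a ring closure in which both new bonds would form across one saddle point. Let us put the same structures on the board and name the pieces before we follow it. In our notation, partner A is `Cc1ccc([N:6]=[N+:5]=[N-:7])cc1`, which bears N5, N6 and N7, and partner B is `C/[CH:1]=[CH:8]/C=O`, which bears C1 and C8. The labelled reaction is `Cc1ccc([N:6]=[N+:5]=[N-:7])cc1.C/[CH:1]=[CH:8]/C=O>>Cc1ccc([N:6]2[N:5]=[N:7][C@@H:1](C)[C@@H:8]2C=O)cc1`. In partner A, N6 carries the tolyl ring, N5 sits in the middle with the formal positive charge, and N7 is the terminal nitrogen with the formal negative charge. In partner B, C1 carries the methyl group and C8 carries the aldehyde group. N6-C8 forms and N7-C1 forms, so the product `Cc1ccc([N:6]2[N:5]=[N:7][C@@H:1](C)[C@@H:8]2C=O)cc1` holds a new ring of five atoms: N6, N5, N7, C1 and C8.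

Now the forecaster's argument. The forecaster reasoned that the aldehyde group would pull electron density out of the double bond and that C1 should then be the electrophilic carbon. It thought that the methyl group would damp this only slightly. On the other molecule, the forecaster mistook the terminal nitrogen N7 for the nucleophilic end, which in an azide is the substituted nitrogen, and so it thought that the aryl-bearing N6 would be the less reactive end. From this the forecaster inferred that N7-C1 should be the shorter and more developed contact at the saddle point, and that N6-C8 should remain the longer one. For the height of the climb, the forecaster argued that additions of this kind should be slow even with an aldehyde on the alkene, and that bringing two molecules into one ordered ring should cost a good deal of entropy in the free energy. As for the place of the saddle point on the path, the forecaster pictured both contacts as still long, the three-nitrogen chain as only partly bent and the enal as hardly disturbed, and it concluded that the transition state would be central.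

So much for reasoning from the drawings; now we walk through what the calculation has for each question. On the course of the path, the path has a single stage. The reacting atoms form a ring of five atoms at the saddle point, with the enal s-trans. We start with the contact between the aryl-bearing nitrogen and the carbon next to the aldehyde group, where the optimised structure has an N6-C8 distance of 2.15 Å at the transition state. The forecast of 2.35 Å for N6-C8 is 0.20 Å longer than the calculated value. For the other contact, terminal nitrogen to methyl-bearing carbon, we find an N7-C1 distance of 2.02 Å. About this second length, the forecast of 2.15 Å for N7-C1 is 0.13 Å longer than the calculated value and counts as a hit.

Next we ask how high the saddle point lies, and for that we need a convention: unless something else is named, an energy here is a free energy (low modes after Grimme, 1 atm) at ωB97M-V/def2-TZVP on geometries from B3LYP-D3(BJ)/def2-SVP in the gas phase, and a barrier is counted from the separated molecules. A look at the two fragments comes before the free energy, and it says that the 24.3 kcal/mol of electronic energy to distort partner A, the 8.9 kcal/mol of electronic energy to distort partner B and the electronic interaction energy of -20.2 kcal/mol between them add up to the barrier of 13.0 kcal/mol in electronic energy above the separated molecules at B3LYP-D3(BJ)/def2-SVP in the gas phase. The quantity that we want for the kinetics is a barrier in free energy (low modes after Grimme, 1 atm) above the separated molecules at ωB97M-V/def2-TZVP//B3LYP-D3(BJ)/def2-SVP in the gas phase that comes to 34.4 kcal/mol. On that number, the blind forecast of 33.0 kcal/mol for the barrier in free energy (low modes after Grimme, 1 atm) above the separated molecules at ωB97M-V/def2-TZVP//B3LYP-D3(BJ)/def2-SVP in the gas phase lies 1.4 kcal/mol under the calculated value and counts as a hit. Across the whole step we get a reaction energy in free energy (low modes after Grimme, 1 atm) between the separate, relaxed molecules of the two sides at ωB97M-V/def2-TZVP//B3LYP-D3(BJ)/def2-SVP in the gas phase that comes to -8.8 kcal/mol.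

What remains is how far the bonding has changed when the system reaches the top. A word on definitions for this: the bond orders are of Wiberg's kind, in the IAO basis and the charges are IAO charges, at B3LYP-D3(BJ)/def2-SVP. For the two new bonds separately, N6-C8 stands at 32% of its change in bond order at the transition state, and N7-C1 stands at 44% of its change in bond order. Within the old framework the saddle point shows an N6-N5 bond order of 1.41, an N5-N7 bond order of 2.04 and a C8-C1 bond order of 1.42. Pooling the two new bonds, on average the two forming bonds stand at 38% of their change in bond order. Concerning the place of the saddle point along the path, the blind forecast that the transition state would be central does not hold: this is an early transition state.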